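The bonds to be made and broken are read from the reaction as drawn, `C[N-:6][N+:3]#[C:4]C(F)(F)F.CN(C)[CH:8]=[CH2:9]>>CN(C)[C@H:8]1[C:4](C(F)(F)F)=[N:3][N:6](C)[CH2:9]1`. As drawn, from left to right, this step is a 1,3-dipolar cycloaddition of a nitrile imine to an alkene. Two bonds have to be made, C4-C8 and N6-C9, and none has to be broken outright: each pair of atoms joined in the reactants stays joined in the product. The reacting part of the nitrile imine `C[N-:6][N+:3]#[C:4]C(F)(F)F` is a chain of three atoms, N6, N3 and C4. N6 carries a methyl group and the formal negative charge. N3, in the middle of the chain, carries the formal positive charge and no substituent. C4 is joined to N3 by a triple bond and carries a trifluoromethyl group. The alkene `[CH2:9]=[CH:8]N(C)C` supplies the other two reacting atoms. C8 carries a dimethylamino group and one hydrogen, and C9 is a methylene end. The double bond C8-C9 drops to a single bond. The labels fix the pairing of the ends: the carbon end of the chain, C4, meets the substituted alkene carbon C8, and the nitrogen end of the chain, N6, meets the methylene end C9. New in the product `C[N:6]1[CH2:9][C@@H:8](N(C)C)[C:4](C(F)(F)F)=[N:3]1` is a neutral five-membered ring, closed by C4-C8 and N6-C9. In that ring C4-N3 is a double bond, C4 keeps the trifluoromethyl group, N6 keeps its methyl group and bears no formal charge, and C8 is a stereocentre bearing the dimethylamino group and its hydrogen. Gas phase, electronic energies, barriers from the separated molecules; the geometries come from B3LYP-D3(BJ)/def2-SVP. From B3LYP/def2-SVP to B3LYP-D3(BJ)/def2-SVP this step's barrier goes from 10.2 kcal/mol to 2.2 kcal/mol: by -8.0 kcal/mol. In its class, 173 steps computed alike, the same change comes to -6.6 kcal/mol in the median and to between -7.9 kcal/mol and -5.7 kcal/mol in eight of ten: this step lies under the lower end of that span. What to allow for on a next step of this class computed alike: 1.3 kcal/mol around the barrier at B3LYP/def2-SVP with the class's median added, as in eight of ten or more of these steps. For this step the sum is 3.6 kcal/mol and the barrier at B3LYP-D3(BJ)/def2-SVP 2.2 kcal/mol: 1.4 kcal/mol apart, outside the allowance; taken as it is, the barrier at B3LYP/def2-SVP misses that at B3LYP-D3(BJ)/def2-SVP by 8.0 kcal/mol; this step is one of the 173 steps counted.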